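`CS[C:5]1=[C:10](C)[C@H:7]2[N:3]=[N:11][C@:8]1(C)[N:9]=[N:2]2`

C8 carries a methyl group and is bonded to C5, which bears the methylthio group. C7 carries a hydrogen and is bonded to C10, which bears a methyl group. Two nitrogen bridges span C7 and C8, one made of N2 and N9, the other of N3 and N11. The reaction as drawn is `CS[C:5]1=[C:10](C)[C@H:7]2[N:3]=[N:11][C@:8]1(C)[N:9]=[N:2]2>>CS[c:5]1[c:8](C)[n:11][n:3][cH:7][c:10]1C.[N:2]#[N:9]`. Two bonds break, C8-N9 and N2-C7, no bond forms, and N2 and N9 leave as dinitrogen.

As drawn, from left to right, this step is a retro-Diels-Alder loss of dinitrogen from the bicyclic adduct of an azine and an alkyne.

The forecaster reasoned that this loss of dinitrogen should be among the easiest thermal fragmentations, so the barrier should be low. The transition state should be early, with the breaking bonds expected to be only modestly stretched. The forecaster argued that stretching C8-N9 would develop partial radical or cationic character on C8. That character, it thought, should find support in the methyl group and, through C5, in the sulfur lone pair, while C7 would have only the ring for support, but it was probably mistaken about the sulfur, whose lone pair can conjugate with a radical or cation on C7, not on C8. The forecaster concluded that C8-N9 would lengthen first, with N2-C7 lagging. It also expected a single transition state and no intermediate, so that the path would run in one stage.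

What follows is electronic energy at B3LYP-D3(BJ)/def2-SVP in the gas phase, with each barrier counted from the minimum at the reactant end of the path, wherever nothing else is named. Bond orders are Wiberg bond orders in the IAO basis.

Where, along the stretch in which C8-N9 and N2-C7 change, does the transition state lie? 15% of the stretch of the path in which the bonds change lies before the transition state. On its position, the blind forecast that the transition state would be early holds: the two breaking bonds have made 24% of their change in bond order at the transition state, on average: by that measure (under 40% early, over 60% late) it is early; where it lies on the way, in per cent of the stretch, is another measure.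

Does C8-N9 truly move ahead of N2-C7, or is that a story told by the drawing? The blind forecast that C8-N9 would change before N2-C7 along the path does not hold: along the path C8-N9 and N2-C7 change together. Does the transition state itself separate C8-N9 from N2-C7? C8-N9 and N2-C7 are about equally far along at the transition state.

How high does the energy stand at that transition state? It comes out as a barrier of 2.4 kcal/mol in electronic energy above the minimum at the reactant end of the path at ωB97M-V/def2-TZVP//B3LYP-D3(BJ)/def2-SVP in the gas phase. Beside that figure stands a barrier of 1.4 kcal/mol in electronic energy above the minimum at the reactant end of the path at B3LYP-D3(BJ)/def2-SVP in the gas phase. The blind forecast of 13.0 kcal/mol for the barrier in electronic energy above the minimum at the reactant end of the path at B3LYP-D3(BJ)/def2-SVP in the gas phase proved 11.6 kcal/mol too high.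

What is left of C8-N9 and N2-C7 beyond the transition state? 48% into the stretch of the path in which the bonds change, the electronic energy at B3LYP-D3(BJ)/def2-SVP in the gas phase stands at 11.2 kcal/mol below the minimum at the reactant end of the path; C8-N9 is 1.99 Å long (bond order 0.28), N2-C7 is 2.00 Å long (0.29). Do N9 and N2 still hold on to C8 and C7 further on? 95% into that stretch the energy stands at -41.1 kcal/mol; C8-N9 is 2.39 Å long (bond order 0.06), N2-C7 is 2.43 Å long (0.06). At 95% of that stretch the path is not yet at its end: the energy there lies 19.6 kcal/mol above the minimum at the product end of the path. The step has a reaction energy of -60.7 kcal/mol in electronic energy between the minima at the two ends of the path at B3LYP-D3(BJ)/def2-SVP in the gas phase.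

How many stages does the path pass through? The blind forecast that the path would run in one stage holds: along the path the bonds change in one stage.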